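Which bonds change in the step `C=[C:1]1[O:8][C:6](=O)[C@@:4]1(C)C(=O)C(F)(F)F>>C=[C:1]=[O:8].C[C:4](C(=O)C(F)(F)F)=[C:6]=O`, read from left to right, and what barrier does it have? The step drawn here, read from left to right, is a [2+2] cycloreversion of a 4-alkylidene beta-lactone to two ketenes. C4-C1 and C6-O8 have to break, and no bond forms between atoms that were apart in the reactant. C4-C6 rises to a double bond, and O8-C1 rises to a double bond. The reactant `C=[C:1]1[O:8][C:6](=O)[C@@:4]1(C)C(=O)C(F)(F)F` has a four-membered ring of C1, O8, C6 and C4. C1 carries an exocyclic methylene group. C6 is the lactone carbonyl carbon, with its own exocyclic oxygen. C4 is a stereocentre, and outside the ring it carries a methyl group and a trifluoroacetyl group. One product, `C=[C:1]=[O:8]`, is the parent ketene: C1 is its central carbon, bonded to the methylene carbon and to O8. The other product, `C[C:4](=[C:6]=O)C(=O)C(F)(F)F`, is a disubstituted ketene: C6 is its central carbon, and C4 is its end carbon, bearing the methyl and trifluoroacetyl groups. One level serves throughout, B3LYP-D3(BJ)/def2-SVP, and the energies are electronic; the structures are the gas-phase ones throughout, and a solvent model is laid on them in single-point calculations; as its zero a barrier has the reactant at its lowest located minimum. For this step a barrier of 46.1 kcal/mol in the gas phase stands beside one of 43.7 kcal/mol in a conductor-like polarizable continuum model of acetonitrile; the shift with the change of medium is -2.4 kcal/mol. Among the steps counted for the class, 55 in all, the same change of medium shifts the barrier by -4.7 kcal/mol in the median, and by -7.1 kcal/mol to -2.9 kcal/mol in eight of ten; this step is one of the counted; it lies above that span. Turning to a further step of this class, the class's rule gives that step's barrier in the conductor-like model of acetonitrile as the one in the gas phase less 4.7 kcal/mol; the margin on that is 2.4 kcal/mol, the farthest that the span runs from its median; such a margin leaves the continuum model's own error aside; the margin of this class is larger than half of its median shift (2.4 kcal/mol against 4.7 kcal/mol): in eight of ten counted steps the barrier shifts the same way, by -7.1 kcal/mol at one end and -2.9 kcal/mol at the other. Worked through for this step, 46.1 kcal/mol less 4.7 kcal/mol equals 41.4 kcal/mol, and the calculation in the conductor-like model of acetonitrile has 43.7 kcal/mol, so that 2.3 kcal/mol lies between the two, inside the margin; without the 4.7 kcal/mol of the rule the gap is 2.4 kcal/mol; a step past the span's end nearer the median may still be inside the margin, which goes by the longer side.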